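Which bonds change in the step `C[N+:6](C)([C@@H:1](c1ccc(Br)cc1)[CH:3]=[CH2:5])[O-:8]>>C[N:6](C)[O:8][CH2:5]/[CH:3]=[CH:1]/c1ccc(Br)cc1`, and how high is its barrier?

N6 bears two methyl groups, O8 and C1; as drawn, N6 carries a formal positive charge and O8 a formal negative charge. C1 is a stereocentre: it bears N6, one hydrogen, C3 and a phenyl ring with bromine para to C1. C3 bears one hydrogen and is double-bonded to C5, a terminal methylene end.

The step drawn here, read from left to right, is a [2,3]-Meisenheimer rearrangement of an allylic amine oxide.

Along the bonds of the reactant, O8, N6, C1, C3 and C5 form an open chain of five atoms, with O8 at one end and C5 at the other. These two ends become bonded: C5-O8 forms, a new bond between the methylene carbon and the oxide oxygen. At the other side of the nitrogen, C1-N6 breaks, and the benzylic carbon and the nitrogen are no longer bonded. The double bond of the reactant is lost: C5-C3 drops to a single bond, and C3-C1 rises to a double bond. The bond between the nitrogen and the oxygen stands in both structures as drawn, and the bromine-bearing ring has no bond that changes.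

The product `C[N:6](C)[O:8][CH2:5]/[CH:3]=[CH:1]/c1ccc(Br)cc1` carries no formal charge on any atom. New in it are the link from O8 to C5, now a methylene group with a single bond to C3, and a trans double bond between C3 and C1. C1 now bears the ring, one hydrogen and that double bond, and is no longer a stereocentre.

In this class one molecule passes through the saddle point; level, geometries and harmonic frequencies: B3LYP-D3(BJ)/def2-SVP, gas phase; both barriers count from the reactant at its lowest located minimum. The energy that vibrations keep at absolute zero, the zero-point energy, differs between starting point and saddle point: that difference is added. A correction of -0.8 kcal/mol leads from 6.2 kcal/mol in electronic energy to 5.4 kcal/mol with zero-point energy. 33 reactions counted for the class: a median correction of -1.5 kcal/mol, four in five between -1.7 kcal/mol and -0.9 kcal/mol. For a further reaction of the class: its electronic barrier less 1.5 kcal/mol, margin 0.6 kcal/mol: enough in at least four of five counted reactions. For this reaction the median correction gives 4.7 kcal/mol, the computed barrier 5.4 kcal/mol: a gap of 0.7 kcal/mol, outside the margin. This step's electronic barrier is better taken from ωB97M-V/def2-TZVP, which on the same geometries gives 15.3 kcal/mol.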